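`CO[C:3]1=[N:2][C@H:4]([N+](=O)[O-])[CH2:8]1>>CO[C:3](/[N:2]=[CH:4]/[N+](=O)[O-])=[CH2:8]`

`CO[C:3]1=[N:2][C@H:4](C2OCCO2)[CH2:8]1>>CO[C:3](/[N:2]=[CH:4]/C1OCCO1)=[CH2:8]`

The two reactions shown share their class: either one, taken from left to right as drawn, is a four-electron ring opening of a 1-azetine.

The nitro member and the 1,3-dioxolan-2-yl member, in the order drawn, share one skeleton and one set of bond changes. Each left-hand side is a four-membered ring. The ring atoms are N2, C3, C4 and C8: C3 carries a methoxy group and is double-bonded to N2, C8 is a methylene carbon, and C4 carries one hydrogen atom and the varied group. Each right-hand side is an open chain with the atom sequence C8, C3, N2, C4. The C8-C4 bond breaks. C8-C3 rises to a double bond, N2-C4 rises to a double bond, and C3-N2 drops to a single bond. The one group changed is the substituent on C4: a nitro group in the nitro member, a 1,3-dioxolan-2-yl group in the 1,3-dioxolan-2-yl member. The nitro group is bonded to C4 through its nitrogen atom. The 1,3-dioxolan-2-yl group is a five-membered ring holding two oxygen atoms, and its ring carbon between these oxygen atoms is bonded to C4. On the left-hand side, the group stands directly on C4, a ring atom and one end of the bond that breaks. On the right-hand side, it stands on C4 again, now the chain end double-bonded to N2.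

Reactants and products keep their gas-phase structures, and the solvent model is applied to these in a single-point calculation; both reaction energies are defined alike: the difference between the reactant and the product, each at its lowest located minimum, with the left-hand side subtracted; lower means more negative or less positive, and a lower member is named only where the two differ by more than 1.0 kcal/mol; the reaction energies compared are electronic ones, from the single level B3LYP-D3(BJ)/def2-SVP.

In the gas phase the nitro member shows a reaction energy of 3.3 kcal/mol, the 1,3-dioxolan-2-yl member one of 4.5 kcal/mol; the two differ by 1.2 kcal/mol, with the nitro member the lower.

In a conductor-like polarizable continuum model of toluene, 3.6 kcal/mol is computed as the reaction energy of the nitro member, 4.5 kcal/mol as that of the 1,3-dioxolan-2-yl member; with a difference of 0.9 kcal/mol no lower member is named.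

The difference, the 1,3-dioxolan-2-yl member's reaction energy less the nitro member's, is itself a reaction energy: that of a formal exchange, the 1,3-dioxolan-2-yl member's reaction run forwards and the nitro member's run backwards.

As the medium changes, the nitro member's reaction energy shifts by +0.3 kcal/mol, the 1,3-dioxolan-2-yl member's by 0.0 kcal/mol; the difference between the two changes by 0.3 kcal/mol, from +1.2 kcal/mol to +0.9 kcal/mol.

Within the class (313 counted pairs from 264 reactions), a pair's difference changes by a median of 0.2 kcal/mol, against 0.5 kcal/mol for a reaction energy alone, both as sizes; in eight pairs out of ten the change is 0.5 kcal/mol or less; for the 232 pairs that can be ranked in the gas phase, the ranking in the conductor-like model of toluene is the same in 225, reversed in none and too close to call in 7; this pair is part of that count.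

On a further pair from this class, the difference in the gas phase is kept as the estimate in the conductor-like model of toluene, with 0.5 kcal/mol either way covering eight cases out of ten; the lower member stays the lower in 225 of 232 pairs that can be ranked; one reaction energy alone shifts by 0.5 kcal/mol in the median, at least double the 0.2 kcal/mol of a difference; the 0.5 kcal/mol reflects how the differences scatter, not how accurate the continuum model is.

This pair: a change of 0.3 kcal/mol in the difference, within the 0.5 kcal/mol that covers eight pairs in ten; in the gas phase the lower reaction energy belongs to the nitro member; in the conductor-like model of toluene the call is too close.

How often such an estimate holds was counted on some computed cases of the class; for further cases it may hold less often.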